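`C[C:8]([CH3:4])=[CH:3][C-:6](C)[N+:2]#[C:5]c1cccc(C#N)c1`

H4-C5 and H4-C4 are the two bonds to look at in `C[C:8]([CH3:4])=[CH:3][C-:6](C)[N+:2]#[C:5]c1cccc(C#N)c1>>C[C:8](=[CH2:4])/[CH:3]=[C:6](C)\[N:2]=[CH:5]\c1cccc(C#N)c1`.

As drawn, from left to right, this step is a [1,6] shift of hydrogen from a methyl group, cis to the dipole on the far carbon of the vinyl group, to the nitrile carbon of a C-vinyl nitrile ylide, giving a 2-azatriene.

What is the molecule on the left? It is an open chain with two formal charges, negative on C6 and positive on N2. A triple bond joins N2 to C5, and C5 carries a phenyl ring with a cyano group meta to that attachment. C6 bears a methyl group. C8 bears two methyl groups, and C4, holding H4, is one of them.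

What is the molecule on the right? It is again one open chain, now neutral, with a formal charge on no atom.

Which bonds to hydrogen change? H4-C4 breaks, and C4 is left as a methylene end. H4-C5 forms, and C5, which holds no hydrogen on the left, becomes a carbon bearing the former H4 and the aryl ring. Counted along the chain, C4, C8, C3, C6, N2 and C5 are six atoms in a row, with C4 and C5 at the two ends of that stretch.

What becomes of the bonds between those two ends? C4-C8 rises to a double bond. C8-C3 drops to a single bond. C3-C6 rises to a double bond. The triple bond between N2 and C5 is a double bond on the right.

Both reaction energies are differences between the reactant and the product, each at its lowest located minimum, product side less reactant side; a single level serves throughout, B3LYP-D3(BJ)/def2-SVP in the gas phase, for geometries and harmonic frequencies too; the class is one in which one molecule becomes another; free energies are for ideal gases at 298.15 K, each species at 1 atm; the entropy term of a correction is minus that temperature times the change of entropy, so a loss of entropy gives it a plus sign.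

A correction of +2.7 kcal/mol leads from this step's reaction energy of -25.2 kcal/mol in electronic energy to -22.5 kcal/mol in free energy.

The number of molecules stays the same, so translation and nearly all rotation carry over: the entropy term alone comes to +1.9 kcal/mol; beside the entropy term stands +0.8 kcal/mol of zero-point energy and thermal enthalpy.

For the 17,607 computed steps of whatever class in which one molecule becomes another, the largest with 26 non-hydrogen atoms, the middle one of the corrections is +0.1 kcal/mol; four in five stay between -1.6 kcal/mol and +3.1 kcal/mol; for a step whose class is not counted, that gives the rule by the count of molecules: the electronic reaction energy as it stands, margin 3.0 kcal/mol.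

For the 166 steps counted in this class alone the correction has a median of +2.2 kcal/mol and spans +1.3 kcal/mol to +3.2 kcal/mol in four cases of five; this step's own correction lies inside that range.

Knowing the class sharpens the estimate: add 2.2 kcal/mol to the electronic reaction energy of a further step to reach the one in free energy, margin 1.0 kcal/mol, that range's farthest reach from its median, which covers at least four in five of the counted steps; what the margin covers is the correction's spread, not the error of a reaction energy.

Worked on this step, the rule by the count of molecules keeps -25.2 kcal/mol; the calculation has -22.5 kcal/mol; the two lie 2.7 kcal/mol apart, inside the count's margin of 3.0 kcal/mol.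

The class's rule on this step: -25.2 kcal/mol plus 2.2 kcal/mol gives -23.0 kcal/mol, which lies 0.5 kcal/mol from the computed -22.5 kcal/mol, inside the class's margin of 1.0 kcal/mol; here the class's rule comes nearer.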